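In `N#Cc1ccc([C:3]#[C:4][CH2:6][O:2][CH:5]=[CH2:9])cc1` the alkyne carbon C3 carries a benzene ring with a cyano group at the position opposite to it, and the other alkyne carbon, C4, carries the methylene carbon C6. C6 is bonded to the ether oxygen O2, and O2 is bonded to the vinyl group made of C5 and the terminal methylene C9. The chain from C3 through C4, C6, O2 and C5 to C9 thus holds an alkyne at one end and an alkene at the other, with the oxygen between them. In the product `N#Cc1ccc([C:3]([CH2:9][CH:5]=[O:2])=[C:4]=[CH2:6])cc1` the two ends of this chain are joined and its middle is cut. C9-C3 forms and O2-C6 breaks. C5-O2 rises to a double bond, which gives the aldehyde group, and C9-C5 drops to a single bond. C6-C4 rises to a double bond, while C4-C3 passes from a triple bond as drawn to a double bond as drawn, so that C3, C4 and C6 make up an allene with a methylene end. At the saddle point the reacting atoms form a ring of six atoms. The aryl group with its cyano substituent stays on C3 throughout.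

How high is the barrier of this step, and by how much does the number differ when the same structures are evaluated at other levels? For the energies, the level is B3LYP-D3(BJ)/def2-SVP in the gas phase and the energies are given in electronic energy, unless something else is named; a barrier is counted from the minimum at the reactant end of the path. The shifts come before the barriers themselves. According to the single-point calculations, in electronic energy in the gas phase, the change from B3LYP-D3(BJ)/def2-SVP to ωB97M-V/def2-TZVP//B3LYP-D3(BJ)/def2-SVP raises the barrier, counted from the minimum at the reactant end of the path, by 4.4 kcal/mol. For the other level, in electronic energy in the gas phase, the change from B3LYP-D3(BJ)/def2-SVP to ωB97X-D/def2-TZVP//B3LYP-D3(BJ)/def2-SVP raises the barrier, counted from the minimum at the reactant end of the path, by 5.0 kcal/mol. As for the barriers, keeping the structures of the saddle point and of the minima on both sides as B3LYP-D3(BJ)/def2-SVP gave them, the barrier in electronic energy above the minimum at the reactant end of the path in the gas phase is 28.1 kcal/mol at B3LYP-D3(BJ)/def2-SVP, 32.5 kcal/mol at ωB97M-V/def2-TZVP and 33.1 kcal/mol at ωB97X-D/def2-TZVP.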